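Which bonds have to be made and broken in the reaction `[CH3:8][OH:6].COC[C:5](C1CCCC1)=[O:2]>>[CH2:8]=[O:6].COC[C@@H:5](C1CCCC1)[OH:2]`?

The step drawn here, read from left to right, is an uncatalysed transfer of two hydrogens from an alcohol to a carbonyl group.

Two bonds have to be made, H8-C5 and H6-O2, and two have to be broken, H8-C8 and O6-H6. Two further bonds change their order: C8-O6 rises to a double bond and C5-O2 drops to a single bond.

The alcohol is methanol, `[CH3:8][OH:6]`. Its carbon C8 bears three hydrogens, one of which is the named H8, and its oxygen O6 bears H6, the one hydrogen on that oxygen. C8 and O6 are joined by a single bond.

The carbonyl compound is the ketone `COC[C:5](=[O:2])C1CCCC1`. C5 is its carbonyl carbon, joined by a double bond to O2. C5 carries two carbon substituents: a cyclopentyl ring of five carbons, and a methylene group that bears a methoxy group. Neither C5 nor O2 carries a hydrogen in this molecule. The ether oxygen of the methoxy group is unlabelled, and none of its bonds changes; the bonds of the cyclopentyl ring stay as drawn as well.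

H8 and H6 both pass from the methanol to the ketone. H8 passes from carbon to carbon, from C8 to C5, and H6 passes from oxygen to oxygen, from O6 to O2.

New in the products are the carbon-oxygen double bond of formaldehyde, `C=O`, and the hydroxyl group and the hydrogen at C5 of the secondary alcohol `COC[C@H:5]([OH:2])C1CCCC1`, where C5 now bears four different substituents and is drawn with one configuration.

Counted from the separated molecules; in this class two molecules meet at the saddle point; all at B3LYP-D3(BJ)/def2-SVP, geometries and harmonic frequencies too, as ideal gases at 298.15 K and 1 atm each. Added here are the changes in zero-point energy and thermal enthalpy and the entropy term, which is minus the temperature times the change in entropy. In electronic energy 20.7 kcal/mol, in free energy 31.2 kcal/mol: this reaction's correction comes to +10.5 kcal/mol. By itself the entropy term is +13.8 kcal/mol: two molecules that moved freely are one unit at the saddle point, and that motion is now vibration. In the 91 reactions counted for this class the median correction is +9.7 kcal/mol, four in five from +8.9 kcal/mol to +10.4 kcal/mol; here it lies over that range. For a further reaction of the class: its electronic barrier plus 9.7 kcal/mol, margin 0.8 kcal/mol: enough in at least four of five counted reactions. 20.7 kcal/mol plus 9.7 kcal/mol makes 30.4 kcal/mol; computed: 31.2 kcal/mol; the gap, 0.8 kcal/mol, lies inside the margin; the margin is the longer of that range's two sides from the median, so a reaction beyond the end nearer the median can still lie inside it. This step's electronic barrier is better taken from ωB97M-V/def2-TZVP, which on the same geometries gives 30.0 kcal/mol.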